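Read off `CC(N(C)N)[CH:3](C)[OH:7]>>CC(N(C)N)[C:3](C)=[O:7].[H][H]`, the reacting carbon C3 carries H3, a methyl group and the oxygen O7, and O7 bears H7. The remaining bond of C3 goes to a neighbouring carbon that carries a methyl group and a nitrogen, and this nitrogen bears a methyl group and an amino group.

This step is classed by the bonds that change in it: a hydrogen-hydrogen bond forms, a carbon-hydrogen bond breaks, a hydrogen-oxygen bond breaks and a carbon-oxygen single bond becomes a double bond; the other members are steps that start from one molecule, taken from two public data sets and computed anew, that share this pattern.

In the steps of one class the same bonds change and the same ones share an atom; the members have at most 9 non-hydrogen atoms.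

What is the starting molecule? `CC(O)C(C)N(C)N` is a secondary alcohol built on an open chain of four carbons. Its two nitrogens are bonded to each other as a hydrazine unit, one on the chain and the other at the end of the branch with its two hydrogens.

Which bonds change, and between which atoms? Two bonds break, C3-H3 and O7-H7. H3 and H7 stand on the two ends of C3-O7. One bond forms, H7-H3, and C3-O7 rises to a double bond. At the saddle point the reacting atoms C3, H3, H7 and O7 form a ring of four atoms.

What comes out? Two molecules stand on the right: the ketone `C[C:3](=[O:7])C(C)N(C)N`, in which C3 bears the doubly bonded O7, and dihydrogen, `[H][H]`, which holds the new bond.

Measured from the minimum at the reactant end of the path, the two barriers share one level, B3LYP-D3(BJ)/def2-SVP, which also gave geometries and harmonic frequencies; the gas counts as ideal, 1 atm, 298.15 K; in this class one molecule passes through the saddle point.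

Zero-point energy, thermal enthalpy and entropy all change on the way up; the first two changes, and minus the temperature times the third, make the electronic barrier a free energy of activation.

-5.4 kcal/mol: that is the correction of this step, whose barrier is 84.0 kcal/mol in electronic energy and 78.6 kcal/mol in free energy.

Four in five of 102 counted steps of the class show a correction from -6.9 kcal/mol to -5.4 kcal/mol, median -5.9 kcal/mol; this step's correction lies at the upper end of that range.

On a further step of the class take 5.9 kcal/mol off the electronic barrier and keep a margin of 1.0 kcal/mol: that held in at least four of five counted steps.

Checked on this step itself: 78.1 kcal/mol from the rule, 78.6 kcal/mol from the calculation, a distance of 0.5 kcal/mol, inside the margin.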